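`[c:1]1([C@@H:11]2[N:3]([CH2:6][CH2:10][N:12]([CH2:5]2)[CH2:8]CCC(=[O:7])CC)[C:2](=[O:9])[NH:4]c2ccccc2)ncc(-c2cc3c(cc2)cccc3)[nH]1`

I start with the ring that moves, C10-C6-N3-C11-C5-N12. Here is the whole molecule: `[c:1]1([C@@H:11]2[N:3]([CH2:6][CH2:10][N:12]([CH2:5]2)[CH2:8]CCC(=[O:7])CC)[C:2](=[O:9])[NH:4]c2ccccc2)ncc(-c2cc3c(cc2)cccc3)[nH]1`. The motion is a piperazine ring passing out of its chair. I read the groups on it. N3 carries a urea through C2, with O9 on C2 and a phenyl-bearing nitrogen holding H4. C11 carries an imidazole through C1, and that imidazole bears a naphthyl group. N12 carries a chain through C8, with the ketone oxygen O7 partway along it. C1 on C11 is axial and C8 on N12 is equatorial in the starting chair. The source of both geometries and energies is OrbMol v2, a neural network potential.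

The forecaster began from cyclohexane and its route from chair to twist-boat, then adjusted for the features of this ring. It took N3, bearing the urea, as almost planar, with the ring already flattened there and the torsions about N3 softer, and it trimmed the barrier a little for that. It held N12 pyramidal and let C8 stay pseudo-equatorial, so the chain would ride along and add little strain. It reasoned that C1 sat axial to escape a clash between the urea and an equatorial group on C11, that the twist-boat had to preserve this relief with C1 pseudo-axial, and that the urea needed no rotation. It also suspected a special attraction in the start, with the hydrogen on the imidazole nitrogen leaning towards the axial lone pair of N12 or towards O9, and H4 perhaps touching the basic nitrogen of the imidazole. The twist-boat would weaken the contact with N12, it judged, and that loss would push the end energy up a little and offset the softness at N3. It therefore stayed with a barrier and an end energy about those of cyclohexane.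

Now the calculation. The two minima are a chair and a twist-boat. The zero is the starting minimum, with gas-phase electronic energy. The path crosses a 5.7 kcal/mol barrier. The path was traced from one starting conformer. On the barrier the forecaster named 10.0 kcal/mol, which is 4.3 kcal/mol too high. Counted from the start, the final form is 3.6 kcal/mol higher. For end minus start the guess was 5.5 kcal/mol, 1.9 kcal/mol too high. The twist-boat keeps a barrier of 2.1 kcal/mol for the way back.

Next I follow the atoms. N3-C2 turns as well on the way. At the saddle point the departure from flat about N3-C2 comes to about 25°. To that extent, the guess that the urea needed no rotation did not hold on this path. I look at the other ring nitrogen. The sum of the three bond angles at N12 goes from about 335° in the chair to 340° at the transition state and to about 345° in the twist-boat. Then I track the urea hydrogen and the ketone oxygen on the chain. H4···O7 stands at 3.7 Å at the saddle point, against 4.6 Å in the chair and 2.3 Å in the twist-boat. The potential was built to copy ωB97M-V in def2-TZVPD. Whether this chair is the lower of the two was not computed. The step stops before the inverted chair, which was not computed.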